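`O1C(C)(C=Cc2cc(ccc21)CN(C[CH:6]=[CH2:3])S(=O)(c1ccc(OC)c(c1)OC)=O)C.C1([C:9]#[N+:2][O-:5])CCCCC1`

The bonds to be made are C3-C9 and C6-O5, in the reaction `O1C(C)(C=Cc2cc(ccc21)CN(C[CH:6]=[CH2:3])S(=O)(c1ccc(OC)c(c1)OC)=O)C.C1([C:9]#[N+:2][O-:5])CCCCC1>>O(c1ccc(S(=O)(N(Cc2ccc3c(c2)C=CC(O3)(C)C)C[C@H:6]2[CH2:3][C:9](C3CCCCC3)=[N:2][O:5]2)=O)cc1OC)C`. Which have to be broken? None is drawn as breaking outright. C3-C6 drops to a single bond, and C9-N2, a triple bond in the cyclohexyl nitrile oxide, is a double bond in the product.

This is a cycloaddition of a nitrile oxide to a terminal alkene.

What stands on the reacting atoms? C3 is the terminal methylene carbon of the substrate, and C6 carries the methylene group that joins it to the sulfonamide nitrogen. C9 carries the cyclohexyl ring, and O5 is bonded to N2. The product holds a new five-membered ring. The substrate has a second carbon-carbon double bond, in the ring with the two methyl groups, and the product carries it unchanged. The energies and coordinates were produced by a neural network potential, OrbMol v2. The potential approximates ωB97M-V with def2-TZVPD. Energies and geometries both include a correction from a small network taught on like steps at the potential's target DFT level.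

How far apart are the atoms of the new bonds at the saddle point? The structure there shows 2.18 Å for C3-C9 and 2.26 Å for C6-O5 in the transition state. The new ring carries C3-C9 at 1.51 Å at the product end and C6-O5 at 1.44 Å in the path's last minimum.

How much bonding goes with those distances? For this question, charges and Wiberg bond orders come from GFN2-xTB. The saddle point has a C3-C9 bond order of 0.26 at the saddle point and a C6-O5 bond order of 0.19. What of C3-C6, C9-N2 and N2-O5? The same structure has a C3-C6 bond order of 1.69, a C9-N2 bond order of 2.12 and an N2-O5 bond order of 1.35.

Which partner supplies charge? The substrate has given up electron density at the saddle point, and the cyclohexyl nitrile oxide has taken up electron density at the transition state.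

What remains to be known is the energy.

Gas-phase electronic energy is meant, counted from the partners' complex.

How high does the saddle point stand? The computation returns an 18.7 kcal/mol barrier. And where does the step finish? For the product side, the step comes out with a -43.3 kcal/mol reaction energy, from start to end of the path. A single conformer and arrangement of the partners was followed, and a lower one is not ruled out.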